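`C[C@H:5](c1ccc(C#N)cc1)/[CH:6]=[CH:7]\[CH:9]=[CH2:2]`

C5 carries a methyl group, H5 and a phenyl ring with a cyano group para to C5, and it is also bonded to C6. C6 is double-bonded to C7, C7 is joined to C9, and C9 is double-bonded to the methylene carbon C2, so the chain ends in an unsubstituted terminal methylene.

Drawn in full: `C[C@H:5](c1ccc(C#N)cc1)/[CH:6]=[CH:7]\[CH:9]=[CH2:2]>>C/[C:5](c1ccc(C#N)cc1)=[CH:6]\[CH:7]=[CH:9]/[CH3:2]`.

As drawn, from left to right, this step is a [1,5]-sigmatropic hydrogen shift.

The drawing fixes the changes. The H5-C5 bond breaks and the H5-C2 bond forms. C5-C6 and C7-C9 each rise to a double bond, while C6-C7 and C9-C2 each drop to a single bond.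

The forecaster reasoned that the methyl and aryl groups on C5 would weaken its bond to H5. It also expected those groups to stabilize the delocalized transition state. The cyano group should not change that picture much. C2 should be the easiest kind of position to receive a hydrogen, and bringing H5 to it should cost little. The barrier should therefore sit under that of the parent shift. The forecaster expected a downhill reaction because the diene would become conjugated with the aryl ring. A more substituted alkene should also replace the terminal methylene.

Now the energies. Unless something else is named, barriers are counted from the reactant at its lowest located minimum and given in electronic energy, in the gas phase, at ωB97M-V/def2-TZVP//B3LYP-D3(BJ)/def2-SVP.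

This step has to clear a 36.9 kcal/mol barrier at ωB97M-V/def2-TZVP//B3LYP-D3(BJ)/def2-SVP in the gas phase, in electronic energy, above the reactant at its lowest located minimum. The blind forecast of 31.0 kcal/mol for the barrier in electronic energy above the reactant at its lowest located minimum at ωB97M-V/def2-TZVP//B3LYP-D3(BJ)/def2-SVP in the gas phase lies 5.9 kcal/mol under the calculated value.

That figure is the bare electronic one. Zero-point energy is the vibrational energy that a molecule keeps even in its lowest vibrational state. With that term included, the climb comes out as a 34.0 kcal/mol barrier at ωB97M-V/def2-TZVP//B3LYP-D3(BJ)/def2-SVP in the gas phase, in electronic energy with zero-point energy, above the reactant at its lowest located minimum. Enthalpy comes next, with a 33.3 kcal/mol barrier at ωB97M-V/def2-TZVP//B3LYP-D3(BJ)/def2-SVP in the gas phase, in enthalpy, above the reactant at its lowest located minimum. Going on to free energy, the calculation has a 35.8 kcal/mol barrier at ωB97M-V/def2-TZVP//B3LYP-D3(BJ)/def2-SVP in the gas phase, in free energy (harmonic, 1 atm), above the reactant at its lowest located minimum. Changing the standard state brings a 35.8 kcal/mol barrier at ωB97M-V/def2-TZVP//B3LYP-D3(BJ)/def2-SVP in the gas phase, in free energy (harmonic, 1 M), above the reactant at its lowest located minimum. With the low modes treated apart, the climb is a 35.2 kcal/mol barrier at ωB97M-V/def2-TZVP//B3LYP-D3(BJ)/def2-SVP in the gas phase, in free energy (low modes after Grimme, 1 atm), above the reactant at its lowest located minimum. The same treatment at the other standard state brings a 35.2 kcal/mol barrier at ωB97M-V/def2-TZVP//B3LYP-D3(BJ)/def2-SVP in the gas phase, in free energy (low modes after Grimme, 1 M), above the reactant at its lowest located minimum.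

The count can also start somewhere else. Starting from the structure at the head of the path, this step has a 34.6 kcal/mol barrier at ωB97M-V/def2-TZVP//B3LYP-D3(BJ)/def2-SVP in the gas phase, in electronic energy, above the minimum at the reactant end of the path.

Last, where the step leads. The blind forecast of -7.0 kcal/mol for the reaction energy in electronic energy between the reactant and the product, each at its lowest located minimum at ωB97M-V/def2-TZVP//B3LYP-D3(BJ)/def2-SVP in the gas phase lies 2.2 kcal/mol under the calculated value. The reaction has a reaction energy of -4.8 kcal/mol at ωB97M-V/def2-TZVP//B3LYP-D3(BJ)/def2-SVP in the gas phase, in electronic energy, between the reactant and the product, each at its lowest located minimum. The path shows a reaction energy of -5.7 kcal/mol at ωB97M-V/def2-TZVP//B3LYP-D3(BJ)/def2-SVP in the gas phase, in electronic energy, between the minima at the two ends of the path. The calculation gives a reaction energy of -7.6 kcal/mol at B3LYP-D3(BJ)/def2-SVP in the gas phase, in electronic energy, between the minima at the two ends of the path.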